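A sceptic starts with what is actually drawn: `Cl[Si:8]Cl.C[SiH:5](C)c1ccccc1Cl>>C[Si:5](C)(c1ccccc1Cl)[SiH:8](Cl)Cl`. Si8 carries two chlorine atoms and nothing else. Si5 carries two methyl groups, a benzene ring and H5, and that ring has a chlorine on the carbon next to the one bonded to Si5. Between the two sides, Si8-Si5 forms, Si8-H5 forms and Si5-H5 breaks. The step drawn here, read from left to right, is an insertion of a silylene into the Si-H bond of a hydrosilane.

What has to be known before anyone quotes a barrier for this step? Which kind of energy is meant, and from which zero is it counted? How far apart do the answers lie for one and the same saddle point? Unless the sentence names something else, read every energy as electronic energy at ωB97M-V/def2-TZVP on geometries from B3LYP-D3(BJ)/def2-SVP in the gas phase and every barrier as measured from the separated molecules. On that convention the calculation finds a 13.4 kcal/mol barrier above the separated molecules, in electronic energy at ωB97M-V/def2-TZVP//B3LYP-D3(BJ)/def2-SVP in the gas phase.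

Is a bare electronic energy enough? Vibrations are the next thing to check, beginning with their zero-point energy. With that term included, the step has a 13.5 kcal/mol barrier above the separated molecules, in electronic energy with zero-point energy at ωB97M-V/def2-TZVP//B3LYP-D3(BJ)/def2-SVP in the gas phase. The enthalpy of activation is the enthalpy of the saddle point minus the enthalpy of the starting point, which brings in thermal energy and the pressure-volume term. For this step the computed value is a 13.2 kcal/mol barrier above the separated molecules, in enthalpy at ωB97M-V/def2-TZVP//B3LYP-D3(BJ)/def2-SVP in the gas phase.

What happens when free energy is asked for? The harmonic treatment yields a 25.7 kcal/mol barrier above the separated molecules, in free energy (harmonic, 1 atm) at ωB97M-V/def2-TZVP//B3LYP-D3(BJ)/def2-SVP in the gas phase. Does the treatment of the low modes matter? Handled after Grimme, they give a 26.7 kcal/mol barrier above the separated molecules, in free energy (low modes after Grimme, 1 atm) at ωB97M-V/def2-TZVP//B3LYP-D3(BJ)/def2-SVP in the gas phase. And the standard state? The other choice comes with a 23.8 kcal/mol barrier above the separated molecules, in free energy (harmonic, 1 M) at ωB97M-V/def2-TZVP//B3LYP-D3(BJ)/def2-SVP in the gas phase and a 24.8 kcal/mol barrier above the separated molecules, in free energy (low modes after Grimme, 1 M) at ωB97M-V/def2-TZVP//B3LYP-D3(BJ)/def2-SVP in the gas phase.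

That leaves the zero itself. Two partners can be counted from far apart or from the complex that they form. From the complex, the saddle point stands at a 20.6 kcal/mol barrier above the complex of the two partners, in electronic energy at ωB97M-V/def2-TZVP//B3LYP-D3(BJ)/def2-SVP in the gas phase. The enthalpy from that zero is a 19.4 kcal/mol barrier above the complex of the two partners, in enthalpy at ωB97M-V/def2-TZVP//B3LYP-D3(BJ)/def2-SVP in the gas phase. The free energy from it is a 20.9 kcal/mol barrier above the complex of the two partners, in free energy (low modes after Grimme, 1 atm) at ωB97M-V/def2-TZVP//B3LYP-D3(BJ)/def2-SVP in the gas phase. Counted from the complex of the two partners the barrier in electronic energy at B3LYP-D3(BJ)/def2-SVP in the gas phase is 12.4 kcal/mol higher than counted from the separated molecules. The depth of the complex is no sharp number here: in a double-zeta basis close partners borrow each other's basis functions, and that lowers both the complex and the transition state by a few kcal/mol against the separated molecules.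

Where does the step lead? The path ends with a -26.9 kcal/mol reaction energy between the minima at the two ends of the path, in electronic energy at ωB97M-V/def2-TZVP//B3LYP-D3(BJ)/def2-SVP in the gas phase. The geometry calculation has a -25.2 kcal/mol reaction energy between the minima at the two ends of the path, in electronic energy at B3LYP-D3(BJ)/def2-SVP in the gas phase.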